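What is "the barrier" of the step `CC(C)(C)[N+:5](=[CH2:9])[O-:8].FC(F)(F)[CH:2]=[CH2:6]>>CC(C)(C)[N:5]1[CH2:9][C@@H:2](C(F)(F)F)[CH2:6][O:8]1`, and how many correct numbers can stand under that name?

C9-C2 and O8-C6 are the two bonds that have to be made, and no bond is drawn as breaking outright. C9-N5 drops to a single bond, and C2-C6 drops to a single bond. N5 carries the tert-butyl group and C2 carries the trifluoromethyl group. N5 bears a formal plus charge and O8 a formal minus charge in the starting molecule, and the product as drawn has neither. The new ring holds five atoms: N5, C9, C2, C6 and O8. The step drawn here, read from left to right, is a 1,3-dipolar cycloaddition of a nitrone to an alkene. The transition state of this path is exo.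

How high does the saddle point stand above the two separated molecules? What becomes of that height as each term joins the bare electronic energy? Where does the step lead?

Here the level is ωB97M-V/def2-TZVP//B3LYP-D3(BJ)/def2-SVP in the gas phase, energies are told in electronic energy and a barrier is measured from the separated molecules, save where something else is named. On that footing, the exo saddle point carries a 9.0 kcal/mol barrier in electronic energy above the separated molecules at ωB97M-V/def2-TZVP//B3LYP-D3(BJ)/def2-SVP in the gas phase.

The first term to join is zero-point energy. The saddle point now carries a 10.8 kcal/mol barrier in electronic energy with zero-point energy above the separated molecules at ωB97M-V/def2-TZVP//B3LYP-D3(BJ)/def2-SVP in the gas phase. For the same term, going from electronic energy to electronic energy with zero-point energy at B3LYP-D3(BJ)/def2-SVP in the gas phase raises the barrier, counted from the separated molecules, by 1.8 kcal/mol.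

The enthalpy of activation is the heat taken up at constant pressure in passing from the separated molecules to the transition state. For this saddle point the calculation has a 10.1 kcal/mol barrier in enthalpy above the separated molecules at ωB97M-V/def2-TZVP//B3LYP-D3(BJ)/def2-SVP in the gas phase.

Free energy comes next, with all vibrations treated as harmonic. This kind of energy assigns the saddle point a 24.0 kcal/mol barrier in free energy (harmonic, 1 atm) above the separated molecules at ωB97M-V/def2-TZVP//B3LYP-D3(BJ)/def2-SVP in the gas phase. Going from electronic energy to free energy (harmonic, 1 atm) at B3LYP-D3(BJ)/def2-SVP in the gas phase raises the barrier, counted from the separated molecules, by 15.0 kcal/mol.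

The treatment of the low modes is the next choice. It leaves the same saddle point with a 24.7 kcal/mol barrier in free energy (low modes after Grimme, 1 atm) above the separated molecules at ωB97M-V/def2-TZVP//B3LYP-D3(BJ)/def2-SVP in the gas phase. Going from electronic energy to free energy (low modes after Grimme, 1 atm) at B3LYP-D3(BJ)/def2-SVP in the gas phase raises the barrier, counted from the separated molecules, by 15.7 kcal/mol.

The last choice is the standard state, and each treatment of the vibrations has its own figure there. The harmonic treatment gives a 22.1 kcal/mol barrier in free energy (harmonic, 1 M) above the separated molecules at ωB97M-V/def2-TZVP//B3LYP-D3(BJ)/def2-SVP in the gas phase. The treatment of the low modes gives a 22.8 kcal/mol barrier in free energy (low modes after Grimme, 1 M) above the separated molecules at ωB97M-V/def2-TZVP//B3LYP-D3(BJ)/def2-SVP in the gas phase. As shifts, going from electronic energy to free energy (harmonic, 1 M) at B3LYP-D3(BJ)/def2-SVP in the gas phase raises the barrier, counted from the separated molecules, by 13.1 kcal/mol, and going from electronic energy to free energy (low modes after Grimme, 1 M) at B3LYP-D3(BJ)/def2-SVP in the gas phase raises the barrier, counted from the separated molecules, by 13.8 kcal/mol.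

That leaves the end of the path.

The step has a -28.3 kcal/mol reaction energy in electronic energy between the minima at the two ends of the path at ωB97M-V/def2-TZVP//B3LYP-D3(BJ)/def2-SVP in the gas phase.

The calculation also reports a -23.3 kcal/mol reaction energy in electronic energy between the minima at the two ends of the path at B3LYP-D3(BJ)/def2-SVP in the gas phase.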